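What can be read off the structures as drawn is where this case begins, with the groups on and beside the reacting atoms: `O=[N+]([O-])c1cccc([C@@H:7]2C[CH:2]=[CH:5][CH:6]=[CH:4]2)c1>>O=[N+]([O-])c1cccc([C:7]2=[CH:4][CH:6]=[CH:5][CH2:2]C2)c1`. The step drawn here, read from left to right, is a [1,5]-sigmatropic hydrogen shift.

The reactant, `O=[N+]([O-])c1cccc([C@H]2C=CC=CC2)c1`, is a cyclohexadiene that carries a nitrophenyl substituent. Its carbocycle is six-membered and holds two carbon-carbon double bonds joined by one single bond, along with two adjacent saturated positions. The benzene ring bears its nitro group meta to the point of attachment, and that group is the one substituent the benzene ring carries besides the cyclohexadiene. The nitro group therefore stands on no reacting atom.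

C7 carries four different groups: H7, the nitrophenyl ring, the ring carbon C4 and an unlabelled ring methylene. It is the one stereocentre drawn in the reactant. C4 is bonded to C7 and carries one hydrogen, and C6 and C5 each carry one hydrogen and no other group. C2 also carries one hydrogen in the reactant, and it is bonded to the same unlabelled methylene that is bonded to C7. The aryl ring is thus attached directly to the carbon that gives up H7, while the carbon that receives H7 has no substituent.

The change itself runs along the carbon chain C7, C4, C6, C5, C2. The H7-C2 bond forms and the H7-C7 bond breaks. In the same step, C7-C4 rises to a double bond and C6-C5 rises to a double bond, while C4-C6 drops to a single bond and C5-C2 drops to a single bond.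

The product, `O=[N+]([O-])c1cccc([C:7]2=[CH:4][CH:6]=[CH:5][CH2:2]C2)c1`, is again a six-membered ring with two conjugated double bonds. Here C7 is a vinylic carbon bearing the nitrophenyl ring, which is now attached at the end of the diene. C2 has become a methylene, so the two saturated positions are C2 and the unlabelled methylene, where in the reactant they were C7 and that same methylene. The nitro group and the benzene ring are drawn alike on both sides.

Counted from the minimum at the reactant end of the path, the energies are electronic, at B3LYP-D3(BJ)/def2-SVP in the gas phase; how far a bond has come is measured by the share made of its change in Wiberg bond order from end to end of the path. The barrier comes to 38.5 kcal/mol, the reaction energy to -5.7 kcal/mol. The saddle point has H7-C2 at 1.54 Å (bond order 0.41) and H7-C7 at 1.51 Å (bond order 0.44). There the two forming and breaking bonds have come 48% of their way on the mean; in its class, 508 steps computed alike, the median is 49% and eight of ten lie between 47% and 51%: this step lies at the lower edge of that span, within a point of its end. Up to a reaction energy of -3.4 kcal/mol, their median, these steps make up the half with the lower reaction energies, with saddle points at a median of 49%; the other half at 50%: within a point of each other: in this class the two halves do not part; this step is of the half with the lower reaction energies. Three classes, computed alike and ordered by their median reaction energies, each with that median and, behind it, the median of how far the bonds have come at its saddle points: 233 steps of the kind a 1,3-dipolar cycloaddition of a diazo compound to an alkyne: -44.0 kcal/mol, 27%; 37 steps of the kind a transfer of two hydrogens from formic acid to an imine, drawn as one step: -17.3 kcal/mol, 50%; this step's own class, 508 steps: -3.4 kcal/mol, 49%. Eight of ten or more of the steps of this step's class keep within 2 points of its median; allow for as much on a next step of the class.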